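`C[Si](C)(C)O[C@@H:9]1[CH:3]=[CH:2][S:8]1>>C[Si](C)(C)O/[CH:9]=[CH:3]/[CH:2]=[S:8]`

`Fc1ccc([C@H:9]2[CH:3]=[CH:2][S:8]2)cc1>>Fc1ccc(/[CH:9]=[CH:3]/[CH:2]=[S:8])cc1`

The two reactions drawn here belong to one class: read from left to right, each is a four-electron ring opening of a 2H-thiete.

What stays the same in both reactions is the core: each reactant holds a four-membered ring of one sulfur and three carbons. Going round it, S8 is bonded to C2, C2 is double-bonded to C3, C3 is bonded to C9, and C9 is bonded back to S8. C2, C3 and C9 each carry one hydrogen. The bond changes are the same in both reactions. S8-C9 breaks and the ring opens; no bond forms between atoms that were apart. C3-C9 rises to a double bond, S8-C2 rises to a double bond, and C2-C3 drops to a single bond.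

The one group that differs sits on C9, one of the two atoms of the bond that breaks. In the trimethylsiloxy member, C9 carries an oxygen, and that oxygen carries a silicon with three methyl groups. In the 4-fluorophenyl member, C9 carries a benzene ring with a fluorine on the ring carbon opposite the point of attachment. Each product is an open chain, a thioaldehyde with S8 at one end and the group at the other, on C9.

Both kinds of energy rest on the geometries computed at B3LYP-D3(BJ)/def2-SVP, and the harmonic frequencies are computed there too; a gap is called only where it is larger than 1.0 kcal/mol; a barrier means, for both members, the height above the reactant at its lowest located minimum; all barriers here come from one level, B3LYP-D3(BJ)/def2-SVP, in the gas phase; 298.15 K and 1 atm, ideal gas, are the conditions of the free energies.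

In electronic energy the barrier is 7.0 kcal/mol for the trimethylsiloxy member and 14.0 kcal/mol for the 4-fluorophenyl member: the trimethylsiloxy member has the lower barrier, by 7.0 kcal/mol.

The trimethylsiloxy member's barrier stands at 6.5 kcal/mol and the 4-fluorophenyl member's at 13.5 kcal/mol in free energy: the two lie 7.0 kcal/mol apart, and the trimethylsiloxy member has the lower barrier.

Between electronic energy and free energy the two barriers move by -0.5 kcal/mol (the trimethylsiloxy member) and -0.5 kcal/mol (the 4-fluorophenyl member); the gap, the 4-fluorophenyl member's barrier less the trimethylsiloxy member's, stays at +7.0 kcal/mol: unchanged to the tenth.

Among 114 counted pairs that 91 reactions of the class form, by size, the median move is 1.2 kcal/mol for a barrier and 0.2 kcal/mol for a gap, and eight gaps of ten move by 0.5 kcal/mol or less; the order that is called in electronic energy, in 72 pairs, stands in free energy in 69, is turned round in none and is too close to call in 3; this pair is among those counted.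

If a further pair of this class is in question, what the gap is in electronic energy serves as the estimate in free energy, and eight of ten stay within 0.5 kcal/mol of that; a single barrier is another matter: its median move, 1.2 kcal/mol, is at least twice the gap's, 0.2 kcal/mol; these numbers leave aside how near the harmonic treatment comes to the truth.

This pair's own move of the gap, 0.0 kcal/mol, lies within the 0.5 kcal/mol that covers eight cases of ten; the order of the two holds, with the trimethylsiloxy member the lower in electronic energy as in free energy.

How often such an estimate holds was counted on some computed cases of the class; for further cases it may hold less often.

Outside that comparison, on the same geometries, the more reliable ωB97M-V/def2-TZVP gives electronic barriers of 12.6 kcal/mol for the trimethylsiloxy member and 21.6 kcal/mol for the 4-fluorophenyl member.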